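Take the forecaster's first look at the board: `C[CH:8](C)[C:5](N)=[O:6].[H][H]>>C[CH:8](C)[CH:5](N)[OH:6]`. The forecaster thought of one single step, in which dihydrogen would add to the oxygen of the amide and to the carbon next to its carbonyl group, and a hydrogen would shift from that neighbouring carbon to the carbonyl carbon.

What can you read off the drawing yourself? C8 bears two methyl groups and H8. C5 is joined to C8, to an amino group and to O6. Beside them stands a hydrogen molecule, Ha joined to Hb. Three bonds form: C8-Hb, O6-Ha and C5-H8. Two bonds break: Ha-Hb and C8-H8. C5-O6 drops to a single bond. Walk around the reacting atoms, C8, H8, C5, O6, Ha, Hb, and you have a ring of six atoms.

How costly should such a step be? The forecaster reasoned that two strong sigma bonds would have to break. It thought the new bonds would only partly repay them at the saddle point. It judged that bringing a hydrogen molecule into one ring with the carbonyl group and the neighbouring carbon-hydrogen bond would be a severe demand. It inferred a figure for the barrier from these costs.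

Where on the path should the saddle point lie? The forecaster reasoned that the overall change would be mildly uphill, and that the saddle point would therefore lie near the middle. And the hydrogen in transit? The forecaster expected H8 to sit between C8 and C5 with two partial bonds of nearly equal length. It expected the forming C5-H8 to be the slightly longer one.

You now have the forecast in hand, so turn to the calculation. Partner A is `[H][H]`, which bears Ha and Hb, and partner B is `C[CH:8](C)[C:5](N)=[O:6]`, which bears C8, C5, O6 and H8.

Start with H8, the atom in transit. Next to C5-H8 measuring 1.10 Å at the product end of the path, you find C5-H8 measuring 1.17 Å at the transition state. The forecast of 1.40 Å for C5-H8 is 0.23 Å longer than the calculated value.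

Now the bond that H8 leaves. The path opens with C8-H8 measuring 1.10 Å at the reactant end of the path and arrives at C8-H8 measuring 1.78 Å at the transition state. The forecast of 1.35 Å for C8-H8 is 0.43 Å shorter than the calculated value.

What has the hydrogen molecule done by then? Its own bond goes from Ha-Hb measuring 0.76 Å at the reactant end of the path to Ha-Hb measuring 0.87 Å at the transition state. Its two contacts to partner B stand at O6-Ha measuring 1.55 Å and C8-Hb measuring 2.06 Å. The product has O6-Ha measuring 0.97 Å at the product end of the path and C8-Hb measuring 1.11 Å.

For the next measure you need a definition: by bond order is meant the Wiberg bond order in the IAO basis, by charge the IAO charge, at B3LYP-D3(BJ)/def2-SVP. The two bonds at H8 stand with C5-H8 with a bond order of 0.71 at the transition state and C8-H8 with a bond order of 0.17. On the side of the hydrogen molecule you read Ha-Hb with a bond order of 0.72, O6-Ha with a bond order of 0.22 and C8-Hb with a bond order of 0.17. The carbonyl bond comes with C5-O6 with a bond order of 1.22.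

How far has each bond come? C5-H8 has covered 77% of the way to its product bond order, and C8-H8 has covered 82% of the way to its product bond order. Over on the other side of the ring, Ha-Hb has covered 27% of the way to its product bond order, and O6-Ha has covered 24% of the way to its product bond order. For the remaining bond, C8-Hb has covered 18% of the way to its product bond order. Put as a sequence, along the path Ha-Hb lags behind C8-H8. Likewise, along the path O6-Ha lags behind C5-H8. Across the whole ring, the several forming and breaking bonds have made 46% of their change in bond order on average at the transition state. The blind forecast that the transition state would be central holds: the saddle point is central.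

Where does the charge go? Look at the two carbons. One runs from -0.12 e on C8 at the reactant end of the path to 0.15 e on C8 at the transition state. The other runs from 0.44 e on C5 at the reactant end of the path to 0.24 e on C5 at the transition state. Between the partners, partner A has taken up 0.03 e of charge at the transition state, and partner B has given up 0.03 e of charge at the transition state.

What does all of this cost? Energies are given in electronic energy at ωB97M-V/def2-TZVP//B3LYP-D3(BJ)/def2-SVP in the gas phase, unless something else is named, and a barrier is counted from the separated molecules. Begin with the frontier orbitals: the gap from the HOMO of partner B to the LUMO of partner A at B3LYP-D3(BJ)/def2-SVP, 8.6 eV, is smaller than the gap from the HOMO of partner A to the LUMO of partner B at B3LYP-D3(BJ)/def2-SVP, 12.4 eV. Now the distortion of each partner: the electronic distortion energy of partner A at B3LYP-D3(BJ)/def2-SVP in the gas phase, 4.0 kcal/mol, is smaller than that of partner B, 91.3 kcal/mol. The 4.0 kcal/mol of electronic energy to distort partner A, the 91.3 kcal/mol of electronic energy to distort partner B and the electronic interaction energy of -11.9 kcal/mol between them add up to the barrier of 83.4 kcal/mol in electronic energy above the separated molecules at B3LYP-D3(BJ)/def2-SVP in the gas phase. The calculation then gives a barrier of 88.1 kcal/mol in electronic energy above the separated molecules at ωB97M-V/def2-TZVP//B3LYP-D3(BJ)/def2-SVP in the gas phase. The blind forecast of 68.0 kcal/mol for the barrier in electronic energy above the separated molecules at ωB97M-V/def2-TZVP//B3LYP-D3(BJ)/def2-SVP in the gas phase lies 20.1 kcal/mol under the calculated value.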